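Reading `C[C:5](C)=[C:8]=O.C[C:7]#[C:1]c1ccoc1>>C[C:5]1(C)[C:8](=O)[C:1](c2ccoc2)=[C:7]1C`, the bonds to make are C5-C7 and C8-C1. As drawn, from left to right, this step is a [2+2] cycloaddition of a ketene with an alkyne to a cyclobutenone. Nothing is cut outright: C5-C8 drops to a single bond, and C1-C7 goes from a triple bond to a double bond. On the ketene side, C5 is the end carrying two methyl groups, and C8 is the middle carbon, double-bonded to C5 and to the oxygen. On the alkyne side, C7 carries one methyl group and C1 carries a furan ring, attached through a ring carbon one atom removed from the ring oxygen. Neither alkyne carbon has a hydrogen. The product is a four-membered ring, read round as C5, C8, C1, C7, with a ketone at C8. In it, C5 is bonded to four carbons: its two methyl groups, C8 and C7. C1 is bonded to C8, C7 and the furan ring, and C7 to C5, C1 and its methyl group. The zero of every barrier is the separated molecules; the geometries are those optimised in the gas phase, and a solvent model enters by single-point energies on them; the level is B3LYP-D3(BJ)/def2-SVP throughout, and the kind of energy is electronic. For this step the calculation gives a barrier of 18.7 kcal/mol in the gas phase and of 17.6 kcal/mol in a conductor-like polarizable continuum model of toluene, a shift of -1.1 kcal/mol with the change of medium. In the class as counted, 102 steps, the shift of the barrier has -0.9 kcal/mol as its median and -1.5 kcal/mol to -0.2 kcal/mol as the span of eight in ten; this step belongs to those counted and lies within that span. For a further step that belongs to this class, the estimate of the barrier in the conductor-like model of toluene is the value in the gas phase less 0.9 kcal/mol; that estimate has a margin of 0.7 kcal/mol, the farthest that the span runs from its median; the margin takes up the spread of the shift: how near a continuum model comes to a real solvent is another matter; at 0.7 kcal/mol the margin is over half of the median's 0.9 kcal/mol: the rule says which way the barrier shifts rather than how far. On the present step 18.7 kcal/mol less 0.9 kcal/mol comes out at 17.8 kcal/mol; computed in the conductor-like model of toluene, the barrier is 17.6 kcal/mol, so that 0.2 kcal/mol lies between the two, inside the margin; with nothing taken off the gap would be 1.1 kcal/mol.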